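The reaction as drawn is `C[N+:2](C)([CH2:9][CH3:4])[CH-:7]C#N>>[CH2:4]=[CH2:9].C[N:2](C)[CH2:7]C#N`. On the positively charged nitrogen N2 of `[CH3:4][CH2:9][N+:2](C)(C)[CH-:7]C#N` sit two methyl groups, an ethyl group and the negatively charged carbon C7, which bears a cyano group and one hydrogen. The step drawn here, read from left to right, is an alpha',beta elimination of a free ammonium ylide over five centres, the ylide carbon taking the beta hydrogen, giving an alkene and a tertiary amine. In the ethyl group, C9 is the methylene carbon bonded to N2, and C4 is the methyl end that carries H4. H4 leaves C4 and passes to C7: the H4-C4 bond breaks and the H4-C7 bond forms. The C9-N2 bond breaks in the same step, and the formal charges on N2 and C7 are absent from both products. C4 and C9 are the two carbons of ethene, `[CH2:4]=[CH2:9]`, and C4-C9 rises to a double bond. The other product, `C[N:2](C)[CH2:7]C#N`, is a neutral tertiary amine, in which C7 is a methylene carbon between N2 and the cyano group, with the former H4 as one of its two hydrogens. The zero of every barrier is the reactant at its lowest located minimum; every barrier here is an electronic energy at B3LYP-D3(BJ)/def2-SVP; nothing was optimised in a solvent model: the gas-phase geometries are kept, and the energy in such a model is computed on them as they are. This step's barrier is 15.5 kcal/mol in the gas phase and 19.7 kcal/mol in a conductor-like polarizable continuum model of toluene, and the shift is +4.2 kcal/mol. In the class as counted, 35 steps, the median shift of the barrier is +3.4 kcal/mol; eight of ten lie between +2.4 kcal/mol and +4.3 kcal/mol; this step is one of the counted; it lies within that span. For a further step that belongs to this class, add 3.4 kcal/mol to its barrier in the gas phase to estimate the one in the conductor-like model of toluene; that estimate has a margin of 1.0 kcal/mol, the span's greatest distance from the median; no error of a continuum model is in that margin, only the spread of the shift. With this step's own numbers the rule reads 15.5 kcal/mol plus 3.4 kcal/mol, or 18.9 kcal/mol; computed in the conductor-like model of toluene, the barrier is 19.7 kcal/mol, and that leaves 0.8 kcal/mol, inside the margin; had nothing been added, 4.2 kcal/mol would lie between the two. B3LYP-D3(BJ)/def2-SVP puts this step's gas-phase barrier too low: on the same geometries ωB97M-V/def2-TZVP gives 26.0 kcal/mol.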